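Two bonds have to be made in `Fc1cccc([C:6]#[N+:1][O-:3])c1.COC[C:5]#[CH:4]>>COC[c:5]1[c:6](-c2cccc(F)c2)[n:1][o:3][cH:4]1`: C6-C5 and O3-C4. The drawings show no bond broken outright: the atoms already joined in each reactant stay joined in the product. In the left-hand reactant, C6 carries the fluorophenyl ring and is triply bonded to N1, which bears a formal positive charge; N1 is singly bonded to O3, which bears a formal negative charge. The chain of C6, N1 and O3 thus has two end atoms, C6 and O3. In the right-hand reactant, C5 and C4 are joined by a triple bond; C5 carries the methoxymethyl group, and C4 is the terminal carbon with its hydrogen. C6 is linked to C5 and O3 to C4, so a ring closes, and the ring drawn in the product has five atoms: C5, C6, N1, O3 and C4. In that ring, C5 and C6 are neighbours, N1 stands between C6 and O3, and C4 stands between O3 and C5. The fluorophenyl ring stays on C6, the methoxymethyl group stays on C5, and the hydrogen stays on C4. The triple bonds C6-N1 and C5-C4 of the reactants are ring bonds in the product, and the formal charges on N1 and O3 are gone.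

The step drawn here, read from left to right, is a 1,3-dipolar cycloaddition of a nitrile oxide to an alkyne.

The setting, unless another is named: electronic energy, B3LYP-D3(BJ)/def2-SVP, the gas phase, with a barrier measured from the complex of the two partners. The bond orders are of Wiberg's kind, in the IAO basis. Three things remain open: where the transition state lies, how high it stands, and how far the two forming bonds have come there. The atoms to watch along the path are C6 and C5, and O3 and C4. Once 4% of the stretch of the path in which the bonds change lies behind, the electronic energy at B3LYP-D3(BJ)/def2-SVP in the gas phase has come to 13.9 kcal/mol above the complex of the two partners; C6-C5 measures 2.54 Å (bond order 0.07), O3-C4 measures 2.45 Å (0.08).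

Where along the path does the transition state lie? The transition state is reached at 26% of the stretch of the path in which the bonds change. How high does it stand? The path has a barrier that comes to 18.7 kcal/mol above the complex of the two partners, in electronic energy at B3LYP-D3(BJ)/def2-SVP in the gas phase. Beside it stands a barrier that comes to 20.8 kcal/mol above the complex of the two partners, in electronic energy at ωB97M-V/def2-TZVP//B3LYP-D3(BJ)/def2-SVP in the gas phase. How far have the two forming bonds come at that point? Early or late is judged here by the bond orders: on average the two forming bonds have come 20% of their way at the transition state (early under 40%, late over 60%), which makes it early; the place on the way, in per cent of the stretch, is a second measure. Along the path the bonds change in one stage.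

Attention now returns to C6-C5 and O3-C4. Once 49% of the stretch of the path in which the bonds change lies behind, the electronic energy at B3LYP-D3(BJ)/def2-SVP in the gas phase has come to 9.5 kcal/mol above the complex of the two partners; C6-C5 measures 1.98 Å (bond order 0.60), O3-C4 measures 2.03 Å (0.51). The point at 49% of that stretch is not the path's end: its energy stands 84.1 kcal/mol above the minimum at the product end of the path. The step has a reaction energy that comes to -74.6 kcal/mol between the minima at the two ends of the path, in electronic energy at B3LYP-D3(BJ)/def2-SVP in the gas phase.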